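The reactant `CCC/[CH:9]=[CH:6]\[CH2:8][O:4][CH:5]=[CH2:2]` is an ether. Its oxygen O4 carries a vinyl group on one side, made of C5 and the terminal methylene C2. On the other side it carries an allyl group, made of the methylene C8 and the two alkene carbons C6 and C9. A propyl chain sits on C9, on the same side of the double bond as C8. The product `CCC[C@@H:9]([CH2:2][CH:5]=[O:4])[CH:6]=[CH2:8]` is an aldehyde with a terminal vinyl group, and C9 has become a stereocentre that bears the propyl chain. Comparison of the two drawings gives the bond changes. C2-C9 forms and O4-C8 breaks. C5-O4 rises to a double bond, as does C8-C6, whereas C2-C5 drops to a single bond, as does C6-C9. The reacting atoms form a ring of six atoms at the transition state, and its shape is a boat.

From the structures alone, the forecaster reasoned that both main bond changes belong to a single pericyclic event, so the path should run through one transition state with no intermediate. The forecaster mistakenly thought that the lone pairs on oxygen would stabilise positive character developing on the allyl side as the carbon-oxygen bond lengthens; they are in fact conjugated with the vinyl group, not with the allyl group that the oxygen is leaving. It reasoned further that the new carbon-carbon bond must form at a carbon carrying the propyl chain, which should hold that bond back. The cleavage was therefore expected to come before the bond formation. The forecaster judged that the transition state would be central. For the barrier, the forecaster argued that the boat shape would cost eclipsing interactions and a poor alignment of the two three-atom fragments, and that the propyl chain on the cis double bond would add to the cost. The boat barrier was therefore expected to lie above that of an unsubstituted chair.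

Two conventions are needed to follow the path: by bond order is meant the Wiberg bond order in the IAO basis, by charge the IAO charge, and unless something else is named, an energy here is an electronic energy at B3LYP-D3(BJ)/def2-SVP in the gas phase, and a barrier is counted from the minimum at the reactant end of the path. What there is to look at on the way up is the pair of atoms O4 and C8 against the pair C2 and C9. 27% into the stretch of the path in which the bonds change, the electronic energy at B3LYP-D3(BJ)/def2-SVP in the gas phase stands at 30.5 kcal/mol above the minimum at the reactant end of the path; C2-C9 is 2.60 Å long (bond order 0.14), O4-C8 is 1.85 Å long (0.56). The next question is where the top of the path lies, and the transition state comes at 40% of the stretch of the path in which the bonds change. On its position, the blind forecast that the transition state would be central holds: judged by how far the bond changes have come, the transition state is central. The climb to that point comes out as a barrier of 32.7 kcal/mol in electronic energy above the minimum at the reactant end of the path at B3LYP-D3(BJ)/def2-SVP in the gas phase. A single-point energy on the same geometry gives a barrier of 38.9 kcal/mol in electronic energy above the minimum at the reactant end of the path at ωB97M-V/def2-TZVP//B3LYP-D3(BJ)/def2-SVP in the gas phase. Regarding the height, the blind forecast of 33.0 kcal/mol for the barrier in electronic energy above the minimum at the reactant end of the path at B3LYP-D3(BJ)/def2-SVP in the gas phase came out 0.3 kcal/mol too high, which counts as a hit.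

How the two bonds are spaced along the path is seen from their midpoints: O4-C8 reaches half of its change at 33% of the stretch of the path in which the bonds change, and C2-C9 reaches half of its change at 58% of that stretch. As to the sequence, the blind forecast that O4-C8 would change before C2-C9 along the path holds: along the path C2-C9 lags behind O4-C8. The forecast that the path would run in one stage holds: the path has a single stage. What remains is the product end, where the distance between C2 and C9 is the one to look at. 98% into the stretch of the path in which the bonds change, the electronic energy at B3LYP-D3(BJ)/def2-SVP in the gas phase stands at 3.8 kcal/mol above the minimum at the reactant end of the path; C2-C9 is 1.69 Å long (bond order 0.90), O4-C8 is 2.50 Å long (0.02).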